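`Clc1ccc(/[CH:7]=[S+:4]/[O-:1])cc1.c1csc([C:3]#[CH:8])c1>>Clc1ccc([C@@H:7]2[S:4][O:1][CH:8]=[C:3]2c2cccs2)cc1`

`Clc1ccc(/[CH:7]=[S+:4]/[O-:1])cc1.FC(F)(F)[C:3]#[CH:8]>>FC(F)(F)[C:3]1=[CH:8][O:1][S:4][C@@H:7]1c1ccc(Cl)cc1`

The two reactions drawn here belong to one class: read from left to right, each is a 1,3-dipolar cycloaddition of a sulfine (a thiocarbonyl oxide) to an alkyne.

Both the 2-thienyl member and the trifluoromethyl member use the same sulfine. In it, C7 carries one hydrogen and a phenyl ring with chlorine para to C7; C7 is double-bonded to S4, and S4 is bonded to O1, with a formal positive charge on S4 and a formal negative charge on O1. The partner in each member is a terminal alkyne, with C8 bearing hydrogen and C3 bearing the substituent. The bond changes are the same in both members. Two bonds form: C7-C3 and O1-C8. C7-S4 drops to a single bond. C3-C8, triple in the alkyne, is a double bond in the product. The one group that is changed stands on C3, an atom that gains a bond: in the 2-thienyl member it is a thiophene ring joined through the carbon next to its sulfur, and in the trifluoromethyl member it is a carbon bearing three fluorines. Each product is a neutral five-membered ring of C7, S4, O1, C8 and C3, with S4 bonded to O1 and the double bond between C3 and C8. C7 is now a stereocentre bearing hydrogen and the chlorinated phenyl ring, and the changed group stays on C3, next to C7.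

All barriers here are electronic energies from one level, B3LYP-D3(BJ)/def2-SVP; a gap is called only where it is larger than 1.0 kcal/mol; either member's barrier starts from the separated molecules; each structure is the one optimised in the gas phase, and the solvent model is laid on it by a single point.

The 2-thienyl member comes to a barrier of 6.4 kcal/mol in the gas phase, the trifluoromethyl member to one of 4.4 kcal/mol; the gap is 2.0 kcal/mol, and the lower barrier is the trifluoromethyl member's.

In a conductor-like polarizable continuum model of toluene, the 2-thienyl member has a barrier of 8.5 kcal/mol and the trifluoromethyl member one of 6.1 kcal/mol; the trifluoromethyl member's is the lower by 2.4 kcal/mol.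

The 2-thienyl member's barrier moves by +2.1 kcal/mol from the gas phase to the conductor-like model of toluene, the trifluoromethyl member's by +1.7 kcal/mol; taken as the trifluoromethyl member's barrier less the 2-thienyl member's, the gap is -2.0 kcal/mol in the gas phase and -2.4 kcal/mol in the conductor-like model of toluene, a move of 0.4 kcal/mol.

With 562 pairs of 457 reactions of this class counted, barriers move by 1.6 kcal/mol in the median, gaps by 0.2 kcal/mol, each taken without its sign; in eight of ten pairs the gap moves by 0.5 kcal/mol at most; counted over the 276 pairs whose gap is called in the gas phase: the same order in the conductor-like model of toluene in 243, the other order in none, too close to call in 33; this pair is one of those counted.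

Turning to a further pair of the class, carry the gap over from the gas phase to the conductor-like model of toluene unchanged and allow 0.5 kcal/mol, which covers eight cases of ten; a single barrier is another matter: its median move, 1.6 kcal/mol, is at least twice the gap's, 0.2 kcal/mol; the 0.5 kcal/mol comes from the spread of the gaps' moves and holds nothing of the error of the continuum model.

Here the gap moves by 0.4 kcal/mol and so lies within the 0.5 kcal/mol that eight of ten keep; and the order stands: the lower barrier is the trifluoromethyl member's in the gas phase and in the conductor-like model of toluene.

How often such an estimate holds was counted on some computed cases of the class; for further cases it may hold less often.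

Oxidised sulfur needs a larger basis than def2-SVP. On the same geometries the more reliable ωB97M-V/def2-TZVP gives gas-phase barriers of 19.7 kcal/mol for the 2-thienyl member and 14.4 kcal/mol for the trifluoromethyl member.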